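`CC(C)(C)[S-:9].CC[S@@+:7](C)[CH3:3]`

Notes on this one. Two bonds to keep track of: S9-C3 forms and C3-S7 breaks, and the whole reaction as drawn is `CC(C)(C)[S-:9].CC[S@@+:7](C)[CH3:3]>>CC(C)(C)[S:9][CH3:3].CC[S:7]C`. As drawn, from left to right, this step is a bimolecular nucleophilic substitution at an onium salt by an anion.

Reading the left side. The anion `CC(C)(C)[S-:9]` has a tert-butyl group on S9, and S9 carries the negative charge. The cation `CC[S@@+:7](C)[CH3:3]` has S7 carrying the positive charge and three carbons: an ethyl group, an unlabelled methyl group and the methyl carbon C3. Of those three carbons, only C3 changes partner; the ethyl group and the other methyl group stay on S7 in the drawing. The tert-butyl group stays on S9 likewise. C3 has three hydrogens on both sides of the arrow, and it goes from one sulfur to the other. On the right side sit `CC(C)(C)[S:9][CH3:3]`, where C3 is bonded to S9, and `CC[S:7]C`, where S7 has two carbons left. Both products are neutral, so the plus and the minus are gone from the drawn structures: S7 and S9 each end up as a neutral sulfur with two carbon neighbours.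

Conventions for everything below, so I can find them again. Here the level is B3LYP-D3(BJ)/ma-def2-SVP (with p functions on hydrogen) in a conductor-like polarizable continuum model of acetonitrile, energies are told in electronic energy and a barrier is measured from the complex of the two partners, save where something else is named; the geometries were optimised in that medium too. By bond order is meant the Wiberg bond order in the IAO basis.

The atom to watch along the path is C3, the methyl carbon that S7 holds in the cation and S9 holds in the neutral product. In the calculation, the point at 4% of the stretch of the path in which the bonds change has an electronic energy at B3LYP-D3(BJ)/ma-def2-SVP (with p functions on hydrogen) in a conductor-like polarizable continuum model of acetonitrile of 4.1 kcal/mol above the complex of the two partners, with 2.95 Å for S9-C3 (bond order 0.07), 1.85 Å for C3-S7 (0.92).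

Where does the transition state lie? The transition state comes at 40% of the stretch of the path in which the bonds change. How far have the two bonds come there? Early or late is judged here by the bond orders: on average the two forming and breaking bonds have come 42% of their way at the transition state (early under 40%, late over 60%), which makes it central; the place on the way, in per cent of the stretch, is a second measure. How high is it? The calculation has an 11.9 kcal/mol barrier in electronic energy above the complex of the two partners at B3LYP-D3(BJ)/ma-def2-SVP (with p functions on hydrogen) in a conductor-like polarizable continuum model of acetonitrile. Beside it stands a 17.6 kcal/mol barrier in electronic energy above the complex of the two partners at ωB97M-V/def2-TZVP//B3LYP-D3(BJ)/ma-def2-SVP (with p functions on hydrogen) in a conductor-like polarizable continuum model of acetonitrile.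

The path has a single stage. Back to the same three atoms, S9, C3 and S7, now on the product side of the transition state. On that side, the point at 77% of the stretch of the path in which the bonds change has an electronic energy at B3LYP-D3(BJ)/ma-def2-SVP (with p functions on hydrogen) in a conductor-like polarizable continuum model of acetonitrile of 2.7 kcal/mol below the complex of the two partners, with 2.20 Å for S9-C3 (bond order 0.84), 2.61 Å for C3-S7 (0.13). From the point at 77% of that stretch the energy has 26.5 kcal/mol yet to fall to the minimum at the product end of the path. The calculation comes to a reaction energy of -29.2 kcal/mol in electronic energy between the minima at the two ends of the path at B3LYP-D3(BJ)/ma-def2-SVP (with p functions on hydrogen) in a conductor-like polarizable continuum model of acetonitrile.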